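Read from the drawing, the step is `C[C:9](O)([OH:2])[C@H:1](C)[C:6]#N>>C[C@@:9](O)([C:6]#N)[C@@H:1](C)[OH:2]`. This step is classed by the bonds that change in it: a carbon-carbon bond forms, a carbon-oxygen bond forms, a carbon-carbon bond breaks and a carbon-oxygen bond breaks; the other members are steps that start from one molecule, taken from two public data sets and computed anew, that share this pattern. In the steps of one class the same bonds change and the same ones share an atom; the members have at most 10 non-hydrogen atoms.

The reactant is a nitrile with a geminal diol on the neighbouring carbon. C9 is the diol carbon: it bears a methyl group and two hydroxyl groups, one of which has O2 as its oxygen, and it is bonded to C1. C1 is a methine carbon: it bears a hydrogen, a methyl group and the cyano group, whose carbon is C6. Two bonds break, the carbon-carbon bond C1-C6 and the carbon-oxygen bond C9-O2. Two bonds form: the new bond C9-C6 joins the diol carbon to the cyano carbon, and the new bond C1-O2 joins the methine carbon to the hydroxyl oxygen. In the calculation, C1, C6, C9 and O2 form a ring of four atoms at the saddle point. The product `C[C@@H:1]([OH:2])[C@:9](C)(O)[C:6]#N` is a cyanohydrin: C9 now bears the cyano group, a methyl group and one hydroxyl group, and C1 bears the hydroxyl group of O2, a methyl group and a hydrogen. C1 is a stereocentre on both sides of the drawing, and C9 is a stereocentre in the product alone.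

In this class one molecule passes through the saddle point; level, geometries and harmonic frequencies: B3LYP-D3(BJ)/def2-SVP; an ideal gas, 298.15 K, 1 atm; barriers count from the minimum at the reactant end of the path. The Gibbs free energy of activation is the electronic barrier plus the changes in zero-point energy and thermal enthalpy, plus the entropy term, which is minus the temperature times the change in entropy. In free energy the barrier of this step reads 88.3 kcal/mol, in electronic energy 92.9 kcal/mol: they differ by the correction, -4.6 kcal/mol. Four in five of 92 counted steps of the class show a correction from -6.5 kcal/mol to -2.4 kcal/mol, median -4.9 kcal/mol; this step's correction lies inside that range. An estimate for a further step of the class: its electronic barrier with 4.9 kcal/mol taken off, give or take 2.5 kcal/mol; at least four counted steps in five bear that out. Checked on this step itself: 88.0 kcal/mol from the rule, 88.3 kcal/mol from the calculation, a distance of 0.3 kcal/mol, inside the margin.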